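In the step `CCOC(=O)/[CH:3]=[S+:7]/[O-:8].C[C:6]#[C:1]Br>>CCOC(=O)[C@H:3]1[S:7][O:8][C:6](C)=[C:1]1Br`, how far have the two new bonds come at the transition state, and how high is the barrier of that point?

As drawn, from left to right, this step is a 1,3-dipolar cycloaddition of a sulfine (a thiocarbonyl oxide) to an alkyne. This sulfine has two forms, and this step starts from the one with the larger group on carbon across from the oxygen; its barrier and reaction energy count from that form alone.

Partner A is `CCOC(=O)/[CH:3]=[S+:7]/[O-:8]`, which bears C3, S7 and O8, and partner B is `C[C:6]#[C:1]Br`, which bears C1 and C6. In the drawing, C3 carries the ester group and a hydrogen and is doubly bonded to S7, which also bears O8. S7 has a formal positive charge and O8 a formal negative charge. In the other molecule, C1 carries the bromine, C6 carries the methyl group, and a triple bond joins the two. Two bonds form, C3-C1 and O8-C6, and a ring of five atoms closes: C3, S7, O8, C6 and C1. C3-S7 drops to a single bond and C1-C6 drops to a double bond.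

Does the path pass through an intermediate on the way? Along the path the bonds change in one stage.

What does the saddle point look like? The optimised structure, with a single imaginary frequency of 406i cm-1, has C3-C1 at 2.22 Å and O8-C6 at 2.22 Å at the transition state. The ring in the product has C3-C1 at 1.51 Å at the product end of the path and O8-C6 at 1.36 Å.

How far has each bond come? For this question, the charges are IAO charges and the bond orders are of Wiberg's kind, in the IAO basis, at B3LYP-D3(BJ)/def2-SVP. The calculation finds a bond order of 0.33 for C3-C1 at the transition state and a bond order of 0.26 for O8-C6. C3-C1 has covered 32% of the way to its product bond order, and O8-C6 has covered 25% of the way to its product bond order. Among the bonds already present, the saddle point has a bond order of 1.32 for C3-S7, a bond order of 2.39 for C1-C6 and a bond order of 1.19 for S7-O8. The two forming bonds have made 28% of their change in bond order on average, and this is an early transition state.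

Which partner gives electrons on the way there? Partner B has given up 0.05 e of charge at the transition state, and partner A has taken up 0.05 e of charge at the transition state. The frontier orbitals bear on the same question: the gap from the HOMO of partner A to the LUMO of partner B at B3LYP-D3(BJ)/def2-SVP, 7.9 eV, is larger than the gap from the HOMO of partner B to the LUMO of partner A at B3LYP-D3(BJ)/def2-SVP, 3.7 eV.

What does it cost to bend each partner into shape? For the energies, the setting, unless another is named: electronic energy, M06-2X/def2-TZVP//B3LYP-D3(BJ)/def2-SVP, the gas phase, with a barrier measured from the separated molecules. The electronic distortion energy of partner B at B3LYP-D3(BJ)/def2-SVP in the gas phase, 13.1 kcal/mol, is larger than that of partner A, 10.9 kcal/mol. Beside these costs stands an electronic interaction energy of -13.2 kcal/mol between the two distorted partners at the transition state at B3LYP-D3(BJ)/def2-SVP in the gas phase.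

How high is the barrier? The calculation gives a barrier of 22.5 kcal/mol at M06-2X/def2-TZVP//B3LYP-D3(BJ)/def2-SVP in the gas phase, in electronic energy, above the separated molecules.

Where does the step end? It ends at a -56.6 kcal/mol reaction energy at M06-2X/def2-TZVP//B3LYP-D3(BJ)/def2-SVP in the gas phase, in electronic energy, between the separate, relaxed molecules of the two sides.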